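The trifluoromethyl member: `C[C:8]1=[C:9](C(F)(F)F)[C@H:5]2[O:4][C:11](=O)[C@:2]1(F)[CH:3]=[CH:7]2>>O=[C:11]=[O:4].C[c:8]1[c:2](F)[cH:3][cH:7][cH:5][c:9]1C(F)(F)F`

The methoxy member: `CO[C:9]1=[C:8](C)[C@@:2]2(F)[C:11](=O)[O:4][C@@H:5]1[CH:7]=[CH:3]2>>O=[C:11]=[O:4].CO[c:9]1[cH:5][cH:7][cH:3][c:2](F)[c:8]1C`

One class holds both reactions shown: taken from left to right as drawn, either one is a retro-Diels-Alder loss of carbon dioxide from the bicyclic adduct of a 2-pyrone and an alkyne.

One swap separates the two: C9 carries a trifluoromethyl group in the trifluoromethyl member and a methoxy group, attached through its oxygen, in the methoxy member. Left-hand side, both cases: a single molecule, the bicyclic adduct. Its six-membered carbon ring runs C2, C3, C7, C5, C9, C8, and a bridge of C11 and O4, with a carbonyl oxygen on C11, spans C2 and C5. Right-hand side, both cases: two molecules, carbon dioxide and a substituted benzene. The carbon dioxide is C11 with O4 and the carbonyl oxygen. The benzene ring is made of the six ring carbons of the adduct. C2-C11 and C5-O4 break. No pair of atoms is newly joined. O4-C11 rises to a double bond. C2-C3, C2-C8, C7-C5 and C5-C9 are single on the left and gain double-bond character in the benzene ring, where C3-C7 and C8-C9, double on the left, are ring bonds. Now the position of the group. On the left, C9 is an end of the double bond C8-C9 and is bonded to C5, an end of a broken bond; the group therefore sits next to that atom. C8 stands between C9 and C2, the ring end of the other broken bond. C9 itself is in neither broken bond. On the right, the group is on C9 of the benzene ring, with C5 and C8 as neighbours.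

Lower means further towards the negative; at 1.0 kcal/mol or less apart, two reaction energies are too close to call; reactants and products keep their gas-phase structures, and the solvent model is applied to these in a single-point calculation; right-hand side less left-hand side, taken between the separate, relaxed molecules of the two sides: that is either member's reaction energy; only the medium changes; the reaction energies stay electronic and at B3LYP-D3(BJ)/def2-SVP. In the gas phase the trifluoromethyl member shows a reaction energy of -49.7 kcal/mol, the methoxy member one of -53.8 kcal/mol, so that the methoxy member lies 4.1 kcal/mol lower. In a conductor-like polarizable continuum model of toluene, -47.9 kcal/mol is computed as the reaction energy of the trifluoromethyl member, -52.0 kcal/mol as that of the methoxy member: the methoxy member is lower in reaction energy by 4.1 kcal/mol. Run the methoxy member's reaction forwards and the trifluoromethyl member's backwards, on paper: the energy of that exchange is the methoxy member's reaction energy less the trifluoromethyl member's. From the gas phase to the conductor-like model of toluene, +1.8 kcal/mol is the shift of the trifluoromethyl member's reaction energy and +1.8 kcal/mol that of the methoxy member's: the difference stays at -4.1 kcal/mol, the same to the tenth. For 326 pairs from 245 reactions of the class, one reaction energy shifts by 1.6 kcal/mol and a pair's difference by 0.1 kcal/mol (median sizes); in eight pairs out of ten the difference changes by 0.3 kcal/mol at most; of 247 pairs with a lower member in the gas phase, that member is still the lower in the conductor-like model of toluene in 239, the other one in none, and the call is too close in 8; this pair was itself counted. Given a further pair from this class, estimate the difference in the conductor-like model of toluene by the one in the gas phase; eight times out of ten the two lie within 0.3 kcal/mol; in 239 of the 247 ranked pairs the lower member stays the same; one reaction energy alone shifts by 1.6 kcal/mol in the median, at least double the 0.1 kcal/mol of a difference; what is measured is the change of medium, not the error of the continuum model. The rule holds exactly here: the difference is the same to the tenth at both settings; the methoxy member stays the lower member, in the gas phase and in the conductor-like model of toluene.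

How often such an estimate holds was counted on some computed cases of the class; for further cases it may hold less often.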